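`[CH2:2]=[S+:6][O-:7].C[C:9]#[C:1]C`

Two new bonds have to be made, C2-C9 and O7-C1, and each joins one molecule to the other. In `[CH2:2]=[S+:6][O-:7]` the methylene carbon C2 carries a double bond to the positively charged sulfur S6, which is also bonded to the negatively charged oxygen O7. In `C[C:9]#[C:1]C` the carbons C9 and C1 are joined by a triple bond, and each bears a methyl group. C2-S6 drops to a single bond. C9-C1 ends as a double bond in the product `C[C:9]1=[C:1](C)[O:7][S:6][CH2:2]1`, whose ring of five atoms runs through C9, C1, O7, S6 and C2. Both methyl groups stay on their carbons, and O7 ends bonded to C1 and to S6.

How high is the saddle point between these structures? What happens to that height when the kind of energy is changed? Does the count start at the separated molecules or at the complex they form? Throughout, barriers are counted from the separated molecules; unless something else is named they are given in electronic energy, in the gas phase, at ωB97M-V/def2-TZVP//B3LYP-D3(BJ)/def2-SVP. The starting figure for the step is a 23.3 kcal/mol barrier in electronic energy above the separated molecules at ωB97M-V/def2-TZVP//B3LYP-D3(BJ)/def2-SVP in the gas phase. The zero-point correction brings a 25.0 kcal/mol barrier in electronic energy with zero-point energy above the separated molecules at ωB97M-V/def2-TZVP//B3LYP-D3(BJ)/def2-SVP in the gas phase. The next kind of energy, enthalpy, gives a 24.1 kcal/mol barrier in enthalpy above the separated molecules at ωB97M-V/def2-TZVP//B3LYP-D3(BJ)/def2-SVP in the gas phase. Free energy is the next kind on the ladder, and there the step has a 37.0 kcal/mol barrier in free energy (harmonic, 1 atm) above the separated molecules at ωB97M-V/def2-TZVP//B3LYP-D3(BJ)/def2-SVP in the gas phase. As a shift, going from electronic energy to free energy (harmonic, 1 atm) at B3LYP-D3(BJ)/def2-SVP in the gas phase raises the barrier, counted from the separated molecules, by 13.7 kcal/mol. Treating the low modes after Grimme gives a 36.5 kcal/mol barrier in free energy (low modes after Grimme, 1 atm) above the separated molecules at ωB97M-V/def2-TZVP//B3LYP-D3(BJ)/def2-SVP in the gas phase.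

The standard state is the next choice. The standard state of a free energy for dissolved species is the fixed concentration to which every species is referred, whereas a gas is referred to a fixed pressure. On the concentration scale, the harmonic treatment arrives at a 35.1 kcal/mol barrier in free energy (harmonic, 1 M) above the separated molecules at ωB97M-V/def2-TZVP//B3LYP-D3(BJ)/def2-SVP in the gas phase. The low-mode treatment on that scale arrives at a 34.6 kcal/mol barrier in free energy (low modes after Grimme, 1 M) above the separated molecules at ωB97M-V/def2-TZVP//B3LYP-D3(BJ)/def2-SVP in the gas phase.

A further choice concerns the zero of the count. From the other zero, the step has a 27.0 kcal/mol barrier in electronic energy above the complex of the two partners at ωB97M-V/def2-TZVP//B3LYP-D3(BJ)/def2-SVP in the gas phase. The free energy from the same zero comes to a 31.2 kcal/mol barrier in free energy (harmonic, 1 atm) above the complex of the two partners at ωB97M-V/def2-TZVP//B3LYP-D3(BJ)/def2-SVP in the gas phase. With the low modes after Grimme, the same zero gives a 29.8 kcal/mol barrier in free energy (low modes after Grimme, 1 atm) above the complex of the two partners at ωB97M-V/def2-TZVP//B3LYP-D3(BJ)/def2-SVP in the gas phase. The two zeros can also be set side by side: counted from the complex of the two partners the barrier in electronic energy at B3LYP-D3(BJ)/def2-SVP in the gas phase is 6.7 kcal/mol higher than counted from the separated molecules. The depth of the complex is no sharp number here: in a double-zeta basis close partners borrow each other's basis functions, and that lowers both the complex and the transition state by a few kcal/mol against the separated molecules.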